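`C/[C:8](C1CCCC1)=[S+:7]\[O-:5].FC(F)(F)[C:2]#[CH:1]`

The ring in which the bonds change has five atoms at the transition state, C8, S7, O5, C2 and C1, and they come from the two partners of `C/[C:8](C1CCCC1)=[S+:7]\[O-:5].FC(F)(F)[C:2]#[CH:1]>>C[C@:8]1(C2CCCC2)[S:7][O:5][C:2](C(F)(F)F)=[CH:1]1`. Three of those atoms, C8, S7 and O5, belong to the sulfur compound; the other two, C2 and C1, belong to the alkyne. In the sulfur compound, C8 carries a methyl group and a cyclopentyl group and is drawn with a double bond to S7. S7 bears a formal plus charge and is joined to O5, which bears a formal minus charge. So this partner offers a chain of three atoms with two open ends, C8 and O5. The alkyne offers two ends as well: C1 carries a hydrogen, C2 carries the trifluoromethyl group, and a triple bond joins them. Two ends meet two ends, and that can be done in two ways, so which way does the drawn product take? Its ring answers this: C8 is joined to C1, and O5 is joined to C2. Two bonds form, then, C8-C1 and O5-C2, and the trifluoromethyl group ends up on the carbon that holds the oxygen. The rest is bookkeeping. C8-S7 drops to a single bond and C1-C2 drops to a double bond. S7 keeps its links to C8 and O5, and the formal charges on S7 and O5 are gone from the drawn product. C8 now holds four single bonds, to the methyl group, the cyclopentyl group, S7 and C1, and it is drawn as a stereocentre. The product `C[C@@]1(C2CCCC2)C=C(C(F)(F)F)OS1` is a five-membered ring of sulfur, oxygen and three carbons.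

No structure was relaxed in a solvent: each number there rests on single points at the gas-phase geometries and is set against the gas phase; energies are electronic, at B3LYP-D3(BJ)/def2-SVP, the barrier counted from the complex of the two partners; 0.5 kcal/mol or less counts as about the same. For this step the calculation gives a barrier of 17.2 kcal/mol in the gas phase. In acetonitrile the conductor-like model raises the barrier by 1.3 kcal/mol and SMD raises it by 0.8 kcal/mol. The hydrogen on C1 and the trifluoromethyl group on C2 stay in place on their carbons. In toluene the conductor-like model raises the barrier by 0.7 kcal/mol and SMD raises it by 0.4 kcal/mol: the second counts as about the same as in the gas phase. Acetonitrile leaves the barrier 0.6 kcal/mol above where toluene leaves it, both in the conductor-like model. Charges are IAO charges. The labelled atoms are the five ring atoms as drawn, C8, S7 and O5 from the sulfur compound and C1 and C2 from the alkyne: C8-C1 and O5-C2 form, C8-S7 drops to a single bond, and C1-C2 drops to a double bond. At the transition state the labelled atoms bear 0.38 e less charge, signs aside, than at the reactant end of the path. In every 100 steps computed alike whose labelled atoms bear over 0.10 e less charge, signs aside, at the transition state, acetonitrile in the conductor-like model lowers the barrier in 31, raises it in 33 and leaves it about the same in 36: this step belongs to the 33 with the higher barrier; in SMD acetonitrile raises this step's barrier. Oxidised sulfur needs a larger basis than def2-SVP. B3LYP-D3(BJ)/def2-SVP puts this step's gas-phase barrier too low: on the same geometries ωB97M-V/def2-TZVP gives 24.3 kcal/mol.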